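What could a forecaster see before any calculation? The structures and the bonds that change, and nothing else. The step as drawn is `FC(F)(F)/[CH:1]=[CH:4]/[CH:5]=[CH2:9].C[C:2](C=O)=[CH2:7]>>C[C@@:2]1(C=O)[CH2:9][CH:5]=[CH:4][C@H:1](C(F)(F)F)[CH2:7]1`.

The step drawn here, read from left to right, is a Diels-Alder reaction.

Partner A is `[CH2:9]=[CH:5]/[CH:4]=[CH:1]/C(F)(F)F`, which bears C1, C4, C5 and C9, and partner B is `[CH2:7]=[C:2](C)C=O`, which bears C2 and C7. What has to be known first is what the drawing itself settles. Two bonds form, C9-C2 and C1-C7. C2-C7, C9-C5 and C4-C1 each drop to a single bond, and C5-C4 rises to a double bond. The product is a six-membered ring with the trifluoromethyl group on C1 and both the methyl group and the aldehyde group on C2. What stays hidden in such a drawing? Every energy, every length and every bond order.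

The forecaster reasoned that the trifluoromethyl group would pull density out of partner A. It reasoned that the aldehyde group would do the same to partner B. The forecaster concluded that the orbital match would be weakened. The barrier should then stand above that of a plain diene with a simple unsaturated aldehyde. The methyl group on C2 should add a further small penalty. The forecaster expected C9-C2 to be long at the transition state because C2 would have to rehybridize while bearing two groups. C1-C7 should be the shorter bond because it would join C1 to the bare methylene C7. The forecaster concluded that the transition state would sit midway along the path.

Each of these claims needs a number before it can be weighed, and a convention has to be fixed first: what follows is electronic energy at ωB97X-D/def2-TZVP on geometries from B3LYP-D3(BJ)/def2-SVP in the gas phase, with each barrier counted from the separated molecules, wherever nothing else is named. Which pair of frontier orbitals lies closer? The gap from the HOMO of partner A to the LUMO of partner B at B3LYP-D3(BJ)/def2-SVP, 5.3 eV, and the gap from the HOMO of partner B to the LUMO of partner A at B3LYP-D3(BJ)/def2-SVP, 5.3 eV, are about the same.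

What does it cost to bring both molecules into shape for the transition state? Partner A needs 18.6 kcal/mol of electronic energy to distort partner A into its transition-state shape at B3LYP-D3(BJ)/def2-SVP in the gas phase. Partner B needs 12.7 kcal/mol of electronic energy to distort partner B into its transition-state shape at B3LYP-D3(BJ)/def2-SVP in the gas phase. Once distorted, the two meet with an electronic interaction energy of -18.9 kcal/mol between the two distorted partners at the transition state at B3LYP-D3(BJ)/def2-SVP in the gas phase. The 18.6 kcal/mol of electronic energy to distort partner A, the 12.7 kcal/mol of electronic energy to distort partner B and the electronic interaction energy of -18.9 kcal/mol between them add up to the barrier of 12.4 kcal/mol in electronic energy above the separated molecules at B3LYP-D3(BJ)/def2-SVP in the gas phase.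

How high is the barrier at the level named at the outset? The climb comes out as a 21.0 kcal/mol barrier in electronic energy above the separated molecules at ωB97X-D/def2-TZVP//B3LYP-D3(BJ)/def2-SVP in the gas phase. The blind forecast of 24.0 kcal/mol for the barrier in electronic energy above the separated molecules at ωB97X-D/def2-TZVP//B3LYP-D3(BJ)/def2-SVP in the gas phase turned out 3.0 kcal/mol too high. And what lies at the far end of the step? The calculation arrives at a -42.9 kcal/mol reaction energy in electronic energy between the separate, relaxed molecules of the two sides at ωB97X-D/def2-TZVP//B3LYP-D3(BJ)/def2-SVP in the gas phase.

Is the transition state a genuine saddle point on a single path? The optimised structure carries a single imaginary frequency of 404i cm-1, and the path runs in one stage. This transition state is endo, with the aldehyde group s-cis to the C2-C7 double bond, and its reacting atoms form a ring of six atoms.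

Now the geometry of the forming bonds, one at a time. The saddle point has C9-C2 at 2.55 Å at the transition state. The forecast of 2.50 Å for C9-C2 turned out 0.05 Å too short, which counts as a hit. And the second new bond? The calculation places C1-C7 at 2.09 Å. The forecast of 2.18 Å for C1-C7 turned out 0.09 Å too long, which counts as a hit.

Lengths alone leave open how much of each bond exists at this point, and that takes another measure. By bond order is meant the Wiberg bond order in the IAO basis, by charge the IAO charge, at B3LYP-D3(BJ)/def2-SVP. The computed structure has C9-C2 with a bond order of 0.22 at the transition state and C1-C7 with a bond order of 0.45. On average the two forming bonds stand at 34% of their change in bond order. The blind forecast that the transition state would be central does not hold: the transition state is early.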